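`N#CC[C:9](CC#N)=[S+:2][O-:5].C[C:1]#[C:3]CO`

Which bonds have to be made and which broken, with C9, C1, C3, O5 and S2 as the atoms concerned, in `N#CC[C:9](CC#N)=[S+:2][O-:5].C[C:1]#[C:3]CO>>C[C:1]1=[C:3](CO)[O:5][S:2][C:9]1(CC#N)CC#N`?

The step drawn here, read from left to right, is a 1,3-dipolar cycloaddition of a sulfine (a thiocarbonyl oxide) to an alkyne.

Two bonds form, C9-C1 and O5-C3. Each joins an atom of one molecule to an atom of the other. No pair of atoms bonded on the left side stands apart on the right, and no bond breaks as drawn.

What meets on the left? In the sulfine `N#CC[C:9](CC#N)=[S+:2][O-:5]`, C9 carries two cyanomethyl groups and a double bond to S2. S2 bears a positive formal charge and O5 a negative one. The alkyne `C[C:1]#[C:3]CO` is an alcohol, with a methyl group on C1 and a hydroxymethyl group on C3. Neither alkyne carbon carries hydrogen, and neither does C9.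

What stands on the right? The product `C[C:1]1=[C:3](CO)[O:5][S:2][C:9]1(CC#N)CC#N` is one neutral molecule, holding a ring of five atoms: C1, C3, O5, S2 and C9.

Which bonds of the left side lose multiple bonding as drawn? C9-S2 drops to a single bond. C1-C3, triple in the alkyne, is double in the ring. S2 now has two single bonds and no formal charge, and O5 has no formal charge either.

By reaction energy is meant the difference between the separate, relaxed molecules of the two sides; the geometries come from B3LYP-D3(BJ)/def2-SVP and stay the same at both levels; the comparison is of electronic energies in the gas phase.

This step's reaction energy is -65.4 kcal/mol at B3LYP-D3(BJ)/def2-SVP and -53.7 kcal/mol at ωB97M-V/def2-TZVP; that is a shift of +11.7 kcal/mol.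

Among the 679 steps counted for this class, the same change of level shifts the reaction energy by +11.6 kcal/mol in the median, by +9.0 kcal/mol to +13.7 kcal/mol in eight of ten; among those counted, this step lies inside that span.

Given a further step of the class, the estimate of the reaction energy at ωB97M-V/def2-TZVP is the value at B3LYP-D3(BJ)/def2-SVP plus 11.6 kcal/mol, usually to within 2.6 kcal/mol (how far that span reaches from its median); the margin is on the shift between the two levels alone, not on how accurate either level is.

Applied to this step, the rule turns -65.4 kcal/mol into -53.8 kcal/mol (plus 11.6 kcal/mol); the value computed at ωB97M-V/def2-TZVP is -53.7 kcal/mol, 0.1 kcal/mol away, inside the margin.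

How often such an estimate holds was counted on some computed cases of the class; for further cases it may hold less often.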